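Take the drawing and nothing else: `COC(=O)c1ccc[c:6]2c1[c:7]([C:3](=[O:2])[O-:4])[n:1][o:9]2>>COC(=O)c1ccc[c:6]([O-:9])c1[C:7]#[N:1].[C:3](=[O:2])=[O:4]`. C7 carries the carboxylate group, whose carbon is C3 and whose negative charge is drawn on O4. C7 is also bonded to N1, N1 to O9, and O9 to C6 of the carbon ring. The ester group stands on the ring carbon next to the one that carries C7. What has to change? C3-C7 breaks and N1-O9 breaks. O4-C3 rises to a double bond, and C3 leaves as carbon dioxide. C7-N1 ends as the triple bond of the cyano group, and on the right the negative charge is drawn on O9.

What remains open? Do the two bonds part in one step or through an intermediate? How high is the saddle point, and counted from where? Does that height depend on the level of theory? Where does the step end?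

The step drawn here, read from left to right, is a Kemp decarboxylation, in which a 1,2-benzisoxazole-3-carboxylate loses carbon dioxide in one step as the N-O bond breaks.

A height needs its terms stated. For this step, what follows is electronic energy at ωB97M-V/def2-TZVP on geometries from B3LYP-D3(BJ)/ma-def2-SVP (with p functions on hydrogen) in a conductor-like polarizable continuum model of acetonitrile wherever nothing else is named, with each barrier counted from the reactant at its lowest located minimum; the geometries were optimised in that medium too. The reactant faces a 27.5 kcal/mol barrier in electronic energy above the reactant at its lowest located minimum at ωB97M-V/def2-TZVP//B3LYP-D3(BJ)/ma-def2-SVP (with p functions on hydrogen) in a conductor-like polarizable continuum model of acetonitrile.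

Can the count start anywhere else? The minimum at the reactant end of the path is a starting point of its own. Counted from it, the step has a 27.5 kcal/mol barrier in electronic energy above the minimum at the reactant end of the path at ωB97M-V/def2-TZVP//B3LYP-D3(BJ)/ma-def2-SVP (with p functions on hydrogen) in a conductor-like polarizable continuum model of acetonitrile.

What happens when the structures stay and the level changes? On the geometries optimised at B3LYP-D3(BJ)/ma-def2-SVP (with p functions on hydrogen), the saddle point's and those of the minima on both sides, the barrier in electronic energy above the reactant at its lowest located minimum in a conductor-like polarizable continuum model of acetonitrile comes to 21.3 kcal/mol at B3LYP-D3(BJ)/ma-def2-SVP (with p functions on hydrogen), 28.0 kcal/mol at M06-2X/def2-TZVP, 27.4 kcal/mol at ωB97X-D/def2-TZVP and 27.5 kcal/mol at ωB97M-V/def2-TZVP.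

And where does the step lead? The path ends with a reaction energy of -24.7 kcal/mol in electronic energy between the minima at the two ends of the path at B3LYP-D3(BJ)/ma-def2-SVP (with p functions on hydrogen) in a conductor-like polarizable continuum model of acetonitrile. The same path closes with a reaction energy of -25.7 kcal/mol in electronic energy between the minima at the two ends of the path at ωB97M-V/def2-TZVP//B3LYP-D3(BJ)/ma-def2-SVP (with p functions on hydrogen) in a conductor-like polarizable continuum model of acetonitrile.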